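Question: how high is the barrier when formic acid `[O:4]=[CH:3]O` meets the imine `C/[N:6]=[CH:5]\[CH2:8]N` to give `CN(/C=C\N)C(O)O`, and how far does that number differ from level to level?

The ring of atoms in which the bonds change at the saddle point has six members: C3, O4, H8, C8, C5 and N6. In the reactants, C3 carries a double bond to O4 and N6 carries a double bond to C5, while C8, joined to C5, holds H8 and the amino group. In the same step the C3-N6 bond forms, the O4-H8 bond forms and the C8-H8 bond breaks. C3-O4 drops to a single bond, N6-C5 drops to a single bond and C5-C8 rises to a double bond. H8 thus passes from C8 to O4, and N6 ends up bonded to C3.

The saddle point and the minima on both sides were optimised at B3LYP-D3(BJ)/def2-SVP; every other level is a single point on those structures. What is the height of the saddle point, and what does each single point make of it?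

The level is B3LYP-D3(BJ)/def2-SVP in the gas phase and the energies are given in electronic energy, unless something else is named; a barrier is counted from the separated molecules. For this step the calculation gives a barrier of 36.4 kcal/mol in electronic energy above the separated molecules at B3LYP-D3(BJ)/def2-SVP in the gas phase. The first single point yields a barrier of 42.8 kcal/mol in electronic energy above the separated molecules at B3LYP/def2-SVP//B3LYP-D3(BJ)/def2-SVP in the gas phase. The second single point, with another functional and another basis set, yields a barrier of 40.5 kcal/mol in electronic energy above the separated molecules at M06-2X/def2-TZVP//B3LYP-D3(BJ)/def2-SVP in the gas phase.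

How large is each shift against the level of the optimisation? Set against B3LYP-D3(BJ)/def2-SVP, B3LYP/def2-SVP//B3LYP-D3(BJ)/def2-SVP raises the barrier, counted from the separated molecules, by 6.4 kcal/mol, both in electronic energy in the gas phase. Turning to the second single point, set against B3LYP-D3(BJ)/def2-SVP, M06-2X/def2-TZVP//B3LYP-D3(BJ)/def2-SVP raises the barrier, counted from the separated molecules, by 4.1 kcal/mol, both in electronic energy in the gas phase.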